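`C[C:1](C)=[C:2]=O.C[C:5]#[C:4]c1ccco1`

Start with what sits on the reacting atoms. Two methyl groups sit on C1. C2 stands next to it and carries the oxygen. A furan ring sits on C4, and a methyl group sits on C5. That is what I read in `C[C:1](C)=[C:2]=O.C[C:5]#[C:4]c1ccco1>>C[C:1]1(C)[C:2](=O)[C:4](c2ccco2)=[C:5]1C`.

The step drawn here, read from left to right, is a [2+2] cycloaddition of a ketene with an alkyne to a cyclobutenone.

Two bonds form: C1-C5 and C2-C4. C1-C2 drops to a single bond. C4-C5 is drawn triple on the left and double on the right. C2 keeps its oxygen.

Before any number, I take up what a forecaster would expect from these structures. The forecaster reasoned that the two methyl groups on C1 would slow the addition. It expected the furyl group to help with positive character at C4. It judged that the alkyne would be a poorer partner than an electron-rich alkene. That is the case for the climb.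

Then the energy of the whole step. The forecaster reasoned that swapping two pi bonds for two sigma bonds would release energy. It expected the four-membered ring to take some of that back. It also expected the furyl group to lose its conjugation with the triple bond and to regain it only in part.

Now I want an energy. Unless something else is named, an energy here is an electronic energy at ωB97M-V/def2-TZVP on geometries from B3LYP-D3(BJ)/def2-SVP in the gas phase, and a barrier is counted from the separated molecules.

The calculation gives a barrier of 25.2 kcal/mol in electronic energy above the separated molecules at ωB97M-V/def2-TZVP//B3LYP-D3(BJ)/def2-SVP in the gas phase. The blind forecast of 28.0 kcal/mol for the barrier in electronic energy above the separated molecules at ωB97M-V/def2-TZVP//B3LYP-D3(BJ)/def2-SVP in the gas phase lies 2.8 kcal/mol over the calculated value.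

I stay on the same saddle point and change only the kind of energy. Zero-point energy comes next, and I write down a barrier of 25.4 kcal/mol in electronic energy with zero-point energy above the separated molecules at ωB97M-V/def2-TZVP//B3LYP-D3(BJ)/def2-SVP in the gas phase. Enthalpy is my next stop, with a barrier of 24.9 kcal/mol in enthalpy above the separated molecules at ωB97M-V/def2-TZVP//B3LYP-D3(BJ)/def2-SVP in the gas phase.

The free energy of activation is the free-energy difference between the saddle point and the separated molecules, the quantity a rate goes by.

Here I note a barrier of 38.1 kcal/mol in free energy (harmonic, 1 atm) above the separated molecules at ωB97M-V/def2-TZVP//B3LYP-D3(BJ)/def2-SVP in the gas phase. Going from electronic energy to free energy (harmonic, 1 atm) at B3LYP-D3(BJ)/def2-SVP in the gas phase raises the barrier, counted from the separated molecules, by 12.9 kcal/mol. The low modes are my next question, and I note a barrier of 38.6 kcal/mol in free energy (low modes after Grimme, 1 atm) above the separated molecules at ωB97M-V/def2-TZVP//B3LYP-D3(BJ)/def2-SVP in the gas phase. The standard state is the final switch, and I land on a barrier of 36.2 kcal/mol in free energy (harmonic, 1 M) above the separated molecules at ωB97M-V/def2-TZVP//B3LYP-D3(BJ)/def2-SVP in the gas phase and on a barrier of 36.7 kcal/mol in free energy (low modes after Grimme, 1 M) above the separated molecules at ωB97M-V/def2-TZVP//B3LYP-D3(BJ)/def2-SVP in the gas phase.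

Now, where does the step lead? The path ends on a -43.6 kcal/mol reaction energy in electronic energy between the minima at the two ends of the path at ωB97M-V/def2-TZVP//B3LYP-D3(BJ)/def2-SVP in the gas phase. The same ends show a -43.9 kcal/mol reaction energy in electronic energy between the minima at the two ends of the path at B3LYP-D3(BJ)/def2-SVP in the gas phase. The relaxed molecules show a -47.8 kcal/mol reaction energy in electronic energy between the separate, relaxed molecules of the two sides at ωB97M-V/def2-TZVP//B3LYP-D3(BJ)/def2-SVP in the gas phase. As for where the step leads, the blind forecast of -40.0 kcal/mol for the reaction energy in electronic energy between the separate, relaxed molecules of the two sides at ωB97M-V/def2-TZVP//B3LYP-D3(BJ)/def2-SVP in the gas phase lies 7.8 kcal/mol over the calculated value.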